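How high is the barrier to turning the pyrazole against the naphthalene in this amide? Here is the drawing: `c1c([n:2][n:6]([c:4]1[C:3](=[O:9])Nc1ccc(cc1)/C(N1CCCC1)=N/[H])-[c:7]1[c:5]([C:8](=[O:10])O)cc2c([cH:1]1)cccc2)C`. The bond in question is N6-C7, which joins a pyrazole nitrogen to a naphthalene carbon. The pyrazole carries a methyl group and, on C4, an amide whose nitrogen leads to a benzene ring with an amidine and a pyrrolidine ring, while the naphthalene carries a carboxylic acid on C5. No bond forms or breaks: this is a biaryl-type turn through the plane. Of the four atoms beside the axis, C5 bears an acyl carbon, C1 bears a hydrogen, C4 bears an acyl carbon and N2 is bare. Going through the plane brings C4 past C1 and N2 past C5. Behind both geometries and energies stands OrbMol v2, which is a neural network potential.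

Working from the drawing alone, the forecaster saw the requested passage as the easy one, with amide and acid on opposite sides instead of meeting each other. At the start those two groups crowded each other, which pointed to strongly twisted rings, yet the forecaster stopped short of a perpendicular arrangement, as the acid hydrogen could lean toward the lone pair on N2 and some conjugation across the bond ought to survive. On the way to the flat form, the main clash was placed between H1 and the amide's C3 or O9, eased by the wide outer angles of the pyrazole ring and by the amide turning to present its thin face. On the far side, N2 carried no hydrogen and seemed to face the acid at little cost, and a hydroxyl kept pointed at N2 was thought to repay part of the strain. The cost was put down mainly to the H1 contact, the forced turning of amide and acid, and the loss of any contact between them. The forecast settled on a moderate barrier, a little above that of a singly ortho-substituted biaryl.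

Here is what the calculation found. The angle between the two ring planes goes from about 65° in the starting form to 3° at the top of the barrier and to about 70° in the final form. The guess of 56° for the twist at the start was about 9° too narrow. The potential imitates ωB97M-V with def2-TZVPD. The torsion C4-N6-C7-C5 is 176° at the top of the barrier. Where C4 passes C1, the nearest approach is O9···H1 at 2.20 Å, and where N2 passes C5, N2···C8 closes to 2.54 Å at the top of the barrier. The angle N2-N6-C7 reads 117° at the top of the barrier, against 118° in the starting form and 118° in the final form. C4-C3 turns as well on the way, and C5-C8 turns as well on the way. Counting starts at the starting form, with gas-phase electronic energy, unless noted. The calculation puts a barrier of 8.9 kcal/mol in electronic energy on this passage, and a free energy barrier of 9.3 kcal/mol at 298 K (low modes treated after Grimme) beside it. One starting conformer lies behind the barrier. The guess for the barrier in electronic energy, 7.5 kcal/mol, ended up 1.4 kcal/mol too low. The end minus the start is 0.9 kcal/mol in electronic energy, too little to call one the lower. In free energy at 298 K, end minus start is 0.9 kcal/mol. The passage with C4 facing C5 was not computed.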